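`FC(F)(F)[C:6](=[CH2:1])[CH-:2][N+:3]#[C:7]C1CC1`

The trifluoromethyl group sits on C6, which holds the methylene end C1 through a double bond and is also joined to C2. C2 carries the formal negative charge and is bonded to the positively charged N3, and the cyclopropyl group sits on C7, the other end of the triple bond from N3. The step as drawn is `FC(F)(F)[C:6](=[CH2:1])[CH-:2][N+:3]#[C:7]C1CC1>>FC(F)(F)[C:6]1=[CH:2][N:3]=[C:7](C2CC2)[CH2:1]1`. As drawn, from left to right, this step is a 1,5-electrocyclisation of a C-vinyl nitrile ylide. C7 is joined to C1, so a ring closes, and the product holds a five-membered ring. C7-C1 forms in this step. C6-C1 drops to a single bond and C2-C6 rises to a double bond, while C7-N3 is drawn triple on the left and double on the right.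

The saddle point and the minima on both sides were optimised at B3LYP-D3(BJ)/def2-SVP in the gas phase, and every other level named here is a single point on those structures. How high is the barrier to this ring closure at each level, and what is the reaction energy at each? For what comes next, energies are given in electronic energy at B3LYP-D3(BJ)/def2-SVP in the gas phase and a barrier is counted from the reactant at its lowest located minimum, unless something else is named. The ring closure meets a barrier of 13.0 kcal/mol at B3LYP-D3(BJ)/def2-SVP in the gas phase, in electronic energy, above the reactant at its lowest located minimum. The single points open with a barrier of 11.8 kcal/mol at B3LYP-D3(BJ)/6-31G(d)//B3LYP-D3(BJ)/def2-SVP in the gas phase, in electronic energy, above the reactant at its lowest located minimum. Next stands a barrier of 11.7 kcal/mol at M06-2X/def2-TZVP//B3LYP-D3(BJ)/def2-SVP in the gas phase, in electronic energy, above the reactant at its lowest located minimum. Then come a barrier of 11.8 kcal/mol at ωB97X-D/def2-SVP//B3LYP-D3(BJ)/def2-SVP in the gas phase, in electronic energy, above the reactant at its lowest located minimum and a barrier of 10.2 kcal/mol at ωB97X-D/def2-TZVP//B3LYP-D3(BJ)/def2-SVP in the gas phase, in electronic energy, above the reactant at its lowest located minimum. The series closes with a barrier of 8.8 kcal/mol at ωB97M-V/def2-TZVP//B3LYP-D3(BJ)/def2-SVP in the gas phase, in electronic energy, above the reactant at its lowest located minimum.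

Now the reaction energies. From the open chain to the ring, the calculation reaches a reaction energy of -41.7 kcal/mol at B3LYP-D3(BJ)/def2-SVP in the gas phase, in electronic energy, between the reactant and the product, each at its lowest located minimum. The two single points that open the series give a reaction energy of -43.6 kcal/mol at B3LYP-D3(BJ)/6-31G(d)//B3LYP-D3(BJ)/def2-SVP in the gas phase, in electronic energy, between the reactant and the product, each at its lowest located minimum and a reaction energy of -47.6 kcal/mol at M06-2X/def2-TZVP//B3LYP-D3(BJ)/def2-SVP in the gas phase, in electronic energy, between the reactant and the product, each at its lowest located minimum. The next two give a reaction energy of -50.7 kcal/mol at ωB97X-D/def2-SVP//B3LYP-D3(BJ)/def2-SVP in the gas phase, in electronic energy, between the reactant and the product, each at its lowest located minimum and a reaction energy of -50.6 kcal/mol at ωB97X-D/def2-TZVP//B3LYP-D3(BJ)/def2-SVP in the gas phase, in electronic energy, between the reactant and the product, each at its lowest located minimum. The series closes with a reaction energy of -51.9 kcal/mol at ωB97M-V/def2-TZVP//B3LYP-D3(BJ)/def2-SVP in the gas phase, in electronic energy, between the reactant and the product, each at its lowest located minimum.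

How far does each single point stand from the level of the optimisation? For the barrier, in the same sequence, going from B3LYP-D3(BJ)/def2-SVP to B3LYP-D3(BJ)/6-31G(d)//B3LYP-D3(BJ)/def2-SVP, in electronic energy in the gas phase, lowers the barrier, counted from the reactant at its lowest located minimum, by 1.2 kcal/mol. Next, going from B3LYP-D3(BJ)/def2-SVP to M06-2X/def2-TZVP//B3LYP-D3(BJ)/def2-SVP, in electronic energy in the gas phase, lowers the barrier, counted from the reactant at its lowest located minimum, by 1.3 kcal/mol. For the following pair, going from B3LYP-D3(BJ)/def2-SVP to ωB97X-D/def2-SVP//B3LYP-D3(BJ)/def2-SVP, in electronic energy in the gas phase, lowers the barrier, counted from the reactant at its lowest located minimum, by 1.2 kcal/mol, and going from B3LYP-D3(BJ)/def2-SVP to ωB97X-D/def2-TZVP//B3LYP-D3(BJ)/def2-SVP, in electronic energy in the gas phase, lowers the barrier, counted from the reactant at its lowest located minimum, by 2.8 kcal/mol. Finally, going from B3LYP-D3(BJ)/def2-SVP to ωB97M-V/def2-TZVP//B3LYP-D3(BJ)/def2-SVP, in electronic energy in the gas phase, lowers the barrier, counted from the reactant at its lowest located minimum, by 4.2 kcal/mol.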